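`CC(C)[C:6]#[N+:4][O-:5].CO/[CH:8]=[CH:2]/C`

How does the barrier of this cycloaddition respond when the methoxy group on C8 is replaced by a formyl group?

Start with what the drawings show. The reactant `CC(C)[C:6]#[N+:4][O-:5]` carries an isopropyl group on C6, and it is the same in both members. Its partner is `C/[CH:2]=[CH:8]/OC` in the methoxy member and `C/[CH:2]=[CH:8]/C=O` in the formyl member. The varied group sits on C8, and C2 carries a methyl group in both partners. C6-C8 forms, and O5-C2 forms as well. The drawn product holds a ring of five atoms. The change is therefore made directly on an atom that gains a bond.

The forecaster reasoned that the formyl group would draw electron density toward C8 and that C6 would attach there with a favourable polarisation. It reasoned, mistakenly, that the methoxy group would make C8 electron-rich (in an enol ether the electron-rich carbon is the far one, here C2), and it judged the match with C6 to be poorer. The forecaster expected the formyl member to have the lower barrier, and it guessed a size for the gap.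

Unless something else is named, an energy here is an electronic energy at ωB97M-V/def2-TZVP on geometries from B3LYP-D3(BJ)/def2-SVP in the gas phase, and a barrier is counted from the separated molecules. On the direction of the effect, the blind forecast that the formyl member would have the lower barrier holds: the barrier in electronic energy above the separated molecules at ωB97M-V/def2-TZVP//B3LYP-D3(BJ)/def2-SVP in the gas phase for the formyl member, 8.8 kcal/mol, is lower than that for the methoxy member, 17.0 kcal/mol. The blind forecast of 3.0 kcal/mol for the gap by which the formyl member would lie below the other, both barriers taken in electronic energy above the separated molecules at ωB97M-V/def2-TZVP//B3LYP-D3(BJ)/def2-SVP in the gas phase, came out 5.2 kcal/mol too small. In the calculation, the barrier in electronic energy above the separated molecules at ωB97M-V/def2-TZVP//B3LYP-D3(BJ)/def2-SVP in the gas phase of the methoxy member lies 8.2 kcal/mol above that of the formyl member.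

Now look at each member's transition state. Bond orders are Wiberg bond orders in the IAO basis, at B3LYP-D3(BJ)/def2-SVP. The varied group stands on C8, and the bond to ask about next is C6-C8. For that bond, the share of its change in bond order that C6-C8 has made at the transition state of the methoxy member, 35%, is larger than that at the transition state of the formyl member, 28%. Turning to O5-C2, the two members are about the same in the mean share of their change in bond order that the two forming bonds have made and the share of its change in bond order that O5-C2 has made, all at the transition state. Within the formyl member, at the transition state of the formyl member, O5-C2 and C6-C8 are about equally far along. On how evenly the two forming bonds change, the synchronicity at the transition state of the formyl member, 0.97, is larger than that at the transition state of the methoxy member, 0.85. Along the path, the transition state is early in both members.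

The step ends in `CO[C@H]1C(C(C)C)=NO[C@@H]1C` for the methoxy member and in `CC(C)C1=NO[C@@H](C)[C@@H]1C=O` for the formyl member. At that end of the path, the reaction energy in electronic energy between the separate, relaxed molecules of the two sides at ωB97M-V/def2-TZVP//B3LYP-D3(BJ)/def2-SVP in the gas phase for the formyl member, -44.9 kcal/mol, is higher than that for the methoxy member, -46.2 kcal/mol. Last comes the pair of barriers from the method of the geometries, where the barrier in electronic energy above the separated molecules at B3LYP-D3(BJ)/def2-SVP in the gas phase for the methoxy member, 11.4 kcal/mol, is higher than that for the formyl member, 4.6 kcal/mol.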